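`CC(C)[C:9]([O:1][N:5]=O)=[CH2:7]`

Four atoms make up the ring in which the bonds change: O1, N5, C7 and C9. In the reactant `CC(C)[C:9]([O:1][N:5]=O)=[CH2:7]` the carbon C9 carries an isopropyl group, the methylene carbon C7 through a double bond, and the oxygen O1. O1 in turn holds the nitrogen N5 of a nitroso unit, whose second oxygen takes no part in the ring. In the product `CC(C)[C:9](=[O:1])[CH2:7][N:5]=O` the same nitrogen is attached to C7, and C9 has become a carbonyl carbon. The whole change reads `CC(C)[C:9]([O:1][N:5]=O)=[CH2:7]>>CC(C)[C:9](=[O:1])[CH2:7][N:5]=O`.

Reading one drawing against the other gives the list of events. C7-N5 forms. O1-N5 breaks. C9-C7 drops to a single bond, and C9-O1 rises to a double bond. The nitroso group thus moves from the oxygen to the carbon end of a three-atom chain, and C9 keeps both of its neighbours throughout.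

The drawings leave several matters open. How high is the barrier? Where on the path does the transition state lie? How many stages does the path have? Which of the two bonds to N5 has come further at the saddle point?

Two conventions are needed for the walk along the path. For the energies, unless something else is named, an energy here is an electronic energy at B3LYP-D3(BJ)/def2-SVP in the gas phase, and a barrier is counted from the minimum at the reactant end of the path. For the bonds, by bond order is meant the Wiberg bond order in the IAO basis, by charge the IAO charge.

The place to begin is the reactant end, and the thing to look at there is the position of N5 between its old partner O1 and its new partner C7. In the calculation, 1% into the stretch of the path in which the bonds change, the electronic energy at B3LYP-D3(BJ)/def2-SVP in the gas phase stands at 9.3 kcal/mol above the minimum at the reactant end of the path; C7-N5 is 2.79 Å long (bond order 0.02), O1-N5 is 1.52 Å long (0.85).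

The next matter is the top of the profile. According to the computed path, the transition state lies at 52% of the stretch of the path in which the bonds change. As for its character, judged by how far the bond changes have come, the transition state is central. The energy there amounts to a 15.9 kcal/mol barrier in electronic energy above the minimum at the reactant end of the path at B3LYP-D3(BJ)/def2-SVP in the gas phase. A single-point energy on the same geometry yields a 22.6 kcal/mol barrier in electronic energy above the minimum at the reactant end of the path at ωB97M-V/def2-TZVP//B3LYP-D3(BJ)/def2-SVP in the gas phase.

What of the two bonds to nitrogen at this point? The bond orders show that O1-N5 is further along than C7-N5 at the transition state. Each bond also has a midpoint of its own on the path: O1-N5 reaches half of its change at 46% of the stretch of the path in which the bonds change, and C7-N5 reaches half of its change at 68% of that stretch. On the number of stages, the path has a single stage.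

Beyond the saddle point the same two distances from N5 remain the quantities to watch, now on the product side. The optimised path has this: 74% into the stretch of the path in which the bonds change, the electronic energy at B3LYP-D3(BJ)/def2-SVP in the gas phase stands at 11.0 kcal/mol above the minimum at the reactant end of the path; C7-N5 is 2.05 Å long (bond order 0.59), O1-N5 is 2.28 Å long (0.18).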